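Sultine notes, starting at the reactant end of the path: `O=[S@@:6]1[O:5][CH2:8][CH:4]=[CH:7][C@H:3]1C1CCC1`. Reading the ring off the labels gives six atoms: S6, O5, C8, C4, C7 and C3, closed by the bond from C3 back to S6. S6 carries a further oxygen outside the ring, so it is bonded to that oxygen, to O5 and to C3. C8 is a methylene between O5 and C4. C4 and C7 share the one carbon-carbon double bond of the ring. C3 carries a hydrogen and the cyclobutyl ring, and it is a stereocentre, as is S6.

Here is the step as drawn: `O=[S@@:6]1[O:5][CH2:8][CH:4]=[CH:7][C@H:3]1C1CCC1>>O=[S:6]=[O:5].C1CC(/[CH:3]=[CH:7]\[CH:4]=[CH2:8])C1`. The step drawn here, read from left to right, is a retro-hetero-Diels-Alder loss of sulfur dioxide from a sultine to a diene. Two bonds break, C3-S6 and C8-O5. So the ring opens at two places: at S6 on the side of C3, and at C8 on the side of O5. That takes S6 and O5 out as one molecule, `O=[S:6]=[O:5]`, and leaves the chain C3, C7, C4, C8 in `[CH2:8]=[CH:4]/[CH:7]=[CH:3]\C1CCC1`. What stays bonded through the drawing: the oxygen outside the ring on S6, and the cyclobutyl ring on C3. On the right side C3-C7 rises to a double bond, C4-C8 rises to a double bond, C7-C4 drops to a single bond, and O5-S6 rises to a double bond. As drawn, the cyclobutyl ring and C4 stand cis across C3-C7. At the transition state the reacting atoms form a ring of six atoms, and the shape is endo.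

Conventions for later me: the level is B3LYP-D3(BJ)/def2-SVP in the gas phase and the energies are given in electronic energy, unless something else is named; a barrier is counted from the minimum at the reactant end of the path. And the bond orders are of Wiberg's kind, in the IAO basis.

Now look at the two bonds that break, C3-S6 and C8-O5. At 24% of the stretch of the path in which the bonds change the electronic energy at B3LYP-D3(BJ)/def2-SVP in the gas phase is 13.0 kcal/mol above the minimum at the reactant end of the path, with C3-S6 at 2.14 Å (bond order 0.63), C8-O5 at 1.55 Å (0.84).

Where does the transition state lie? The transition state comes at 48% of the stretch of the path in which the bonds change.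

How high does it stand? The calculation gives a barrier in electronic energy above the minimum at the reactant end of the path at B3LYP-D3(BJ)/def2-SVP in the gas phase that comes to 24.6 kcal/mol. Right beside it stands a barrier in electronic energy above the minimum at the reactant end of the path at ωB97M-V/def2-TZVP//B3LYP-D3(BJ)/def2-SVP in the gas phase that comes to 29.9 kcal/mol.

And how far have C3-S6 and C8-O5 changed there, in bond order? The two breaking bonds have made 56% of their change in bond order at the transition state, on average: by that measure (under 40% early, over 60% late) it is central; where it lies on the way, in per cent of the stretch, is another measure. The path runs in one stage.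

Then back to C3-S6 and C8-O5. At 99% of the stretch of the path in which the bonds change the electronic energy at B3LYP-D3(BJ)/def2-SVP in the gas phase is 13.4 kcal/mol above the minimum at the reactant end of the path, with C3-S6 at 2.73 Å (bond order 0.08), C8-O5 at 2.68 Å (0.04). At 99% of that stretch the path is not yet at its end: the energy there lies 3.9 kcal/mol above the minimum at the product end of the path. The step comes with a reaction energy of 9.5 kcal/mol in electronic energy between the minima at the two ends of the path at B3LYP-D3(BJ)/def2-SVP in the gas phase.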